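Bonds to break and bonds to build up in `O=[C:5]1[O:3][CH2:8][C@H:7]1OC(F)(F)F>>O=[C:5]=[CH:7]OC(F)(F)F.[O:3]=[CH2:8]`: C7-C8 and O3-C5 break, while C7-C5 and C8-O3 each rise to a double bond.

The step drawn here, read from left to right, is a [2+2] cycloreversion of a beta-lactone to a ketene and a carbonyl compound.

The reactant, `O=[C:5]1[O:3][CH2:8][C@H:7]1OC(F)(F)F`, is a four-membered ring of C5, O3, C8 and C7: one ring oxygen and three ring carbons. Going round it, C5 is the carbonyl carbon, double-bonded to an unlabelled oxygen outside the ring and singly bonded to O3 and C7. O3 is the ester oxygen of the ring, joined to C5 and C8. C8 is a plain methylene between O3 and C7, with two hydrogens. C7 is the ring's one stereocentre: it bears a hydrogen and a trifluoromethoxy group, attached through that group's oxygen, and it stands next to the carbonyl carbon. This is the ring's one substituent. On the ring, C7-C8 and O3-C5 are opposite edges, and C7-C5 and C8-O3 are the other pair of opposite edges. No bond to hydrogen is on the list of changes, and the trifluoromethoxy group stays whole.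

Cutting the first pair of edges gives two molecules. In the ketene `O=[C:5]=[CH:7]OC(F)(F)F`, C5 bears the old carbonyl oxygen and a new double bond to C7, and C7 is no longer a stereocentre, with its hydrogen and trifluoromethoxy group on a doubly bonded carbon. In formaldehyde, `[CH2:8]=[O:3]`, O3 is double-bonded to the methylene C8.

Barriers from the reactant at its lowest located minimum, in electronic energy, in the gas phase, on geometries optimised at B3LYP-D3(BJ)/def2-SVP.

The barrier of this step: 58.8 kcal/mol at M06-2X/def2-TZVP; 58.8 kcal/mol at ωB97M-V/def2-TZVP; the move, 0.0 kcal/mol.

The 161 steps of its class computed alike show +0.7 kcal/mol in the median for that change, eight of ten between +0.1 kcal/mol and +1.6 kcal/mol: this step lies under the lower end of that span.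

What to allow for on a next step of this class computed alike: 0.9 kcal/mol around the barrier at M06-2X/def2-TZVP with the class's median added, as in eight of ten or more of these steps.

This step's own sum, 59.5 kcal/mol, misses its barrier at ωB97M-V/def2-TZVP by 0.7 kcal/mol: within the allowance.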